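`c1cc(-c2ccncc2)c[c:5]([N+:3]#[C-:2])c1`

Look at the starting material as a bench chemist does, group by group. C5 is a carbon of a benzene ring, and it carries the isocyano group through N3, with C2 as the outer atom. N3 has the formal plus charge and C2 the formal minus. Two positions round the ring from C5, at the meta position, sits a pyridine ring joined through its carbon opposite the ring nitrogen. That pyridine ring stays as it is on both sides of the drawing:

`c1cc(-c2ccncc2)c[c:5]([N+:3]#[C-:2])c1>>c1cc(-c2ccncc2)c[c:5]([C:2]#[N:3])c1`

As drawn, from left to right, this step is a rearrangement of an isocyanide to a nitrile. Reading the two sides, C5-C2 forms and C5-N3 breaks: one bond made, one bond lost, both at the same ring carbon. The link between C2 and N3 is drawn triple on both sides, and the outer atom of the product is now the nitrogen.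

The saddle point and the minima on both sides were optimised at B3LYP-D3(BJ)/def2-SVP, and every other level here is a single point on those geometries. How high is the barrier? What does each of the other levels give for it? And how far apart do the two ends of the step lie?

What follows is electronic energy at B3LYP-D3(BJ)/def2-SVP in the gas phase wherever nothing else is named, with each barrier counted from the reactant at its lowest located minimum. The saddle point of this shift stands at a 42.2 kcal/mol barrier in electronic energy above the reactant at its lowest located minimum at B3LYP-D3(BJ)/def2-SVP in the gas phase. A single point with another basis set comes to a 39.1 kcal/mol barrier in electronic energy above the reactant at its lowest located minimum at B3LYP-D3(BJ)/6-31G(d)//B3LYP-D3(BJ)/def2-SVP in the gas phase. The next basis set brings a 39.4 kcal/mol barrier in electronic energy above the reactant at its lowest located minimum at B3LYP-D3(BJ)/def2-TZVP//B3LYP-D3(BJ)/def2-SVP in the gas phase. Turning to the remaining levels, one at a time, there is a 41.3 kcal/mol barrier in electronic energy above the reactant at its lowest located minimum at PBE0-D3(BJ)/def2-SVP//B3LYP-D3(BJ)/def2-SVP in the gas phase. Then comes a 38.1 kcal/mol barrier in electronic energy above the reactant at its lowest located minimum at M06-2X/def2-TZVP//B3LYP-D3(BJ)/def2-SVP in the gas phase. The last single point gives a 38.4 kcal/mol barrier in electronic energy above the reactant at its lowest located minimum at ωB97X-D/6-311+G(d,p)//B3LYP-D3(BJ)/def2-SVP in the gas phase.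

Now the two ends of the step, the isocyanide and the nitrile, taken in the same order. The starting entry is a -19.1 kcal/mol reaction energy in electronic energy between the separate, relaxed molecules of the two sides at B3LYP-D3(BJ)/def2-SVP in the gas phase. The two further basis sets bring a -21.2 kcal/mol reaction energy in electronic energy between the separate, relaxed molecules of the two sides at B3LYP-D3(BJ)/6-31G(d)//B3LYP-D3(BJ)/def2-SVP in the gas phase and a -20.8 kcal/mol reaction energy in electronic energy between the separate, relaxed molecules of the two sides at B3LYP-D3(BJ)/def2-TZVP//B3LYP-D3(BJ)/def2-SVP in the gas phase. For the remaining levels the entries are a -19.7 kcal/mol reaction energy in electronic energy between the separate, relaxed molecules of the two sides at PBE0-D3(BJ)/def2-SVP//B3LYP-D3(BJ)/def2-SVP in the gas phase, then a -19.1 kcal/mol reaction energy in electronic energy between the separate, relaxed molecules of the two sides at M06-2X/def2-TZVP//B3LYP-D3(BJ)/def2-SVP in the gas phase, and a -20.8 kcal/mol reaction energy in electronic energy between the separate, relaxed molecules of the two sides at ωB97X-D/6-311+G(d,p)//B3LYP-D3(BJ)/def2-SVP in the gas phase.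

Back to the barrier, since that is the number a chemist planning this step looks up. How far does each single point sit from the level of the geometry? Set against B3LYP-D3(BJ)/def2-SVP, B3LYP-D3(BJ)/6-31G(d)//B3LYP-D3(BJ)/def2-SVP lowers the barrier, counted from the reactant at its lowest located minimum, by 3.1 kcal/mol, both in electronic energy in the gas phase. For the next basis set, set against B3LYP-D3(BJ)/def2-SVP, B3LYP-D3(BJ)/def2-TZVP//B3LYP-D3(BJ)/def2-SVP lowers the barrier, counted from the reactant at its lowest located minimum, by 2.8 kcal/mol, both in electronic energy in the gas phase. On to the remaining levels, and set against B3LYP-D3(BJ)/def2-SVP, PBE0-D3(BJ)/def2-SVP//B3LYP-D3(BJ)/def2-SVP moves the barrier, counted from the reactant at its lowest located minimum, by 1.0 kcal/mol, which counts as about the same, both in electronic energy in the gas phase. The next entry reads as a plain difference too: set against B3LYP-D3(BJ)/def2-SVP, M06-2X/def2-TZVP//B3LYP-D3(BJ)/def2-SVP lowers the barrier, counted from the reactant at its lowest located minimum, by 4.1 kcal/mol, both in electronic energy in the gas phase. And for the last of them, set against B3LYP-D3(BJ)/def2-SVP, ωB97X-D/6-311+G(d,p)//B3LYP-D3(BJ)/def2-SVP lowers the barrier, counted from the reactant at its lowest located minimum, by 3.8 kcal/mol, both in electronic energy in the gas phase.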